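`N#C[c:8]1[n:2][n:5][nH:9][cH:7]1`

What happens to the ring opening of a triazole when the group on C8 is changed from cyano to amino, `N#C[c:8]1[cH:7][nH:9][n:5][n:2]1` against `Nc1c[nH]nn1`?

Both reactants carry the varied group directly on C8, and C8 is a reacting atom: C8-N2 breaks. C7, next to it in the ring, bears only a hydrogen, and C7-N9 breaks in the same step. N9 carries a hydrogen of its own, which stays on it in `[N-]=[N+]=N`. The other fragment is an alkyne with a triple bond between C7 and C8: `C#CC#N` from the cyano member, `C#CN` from the amino member.

The forecaster reasoned that the amino group would stabilise the ring and lead to a poorly stabilised alkyne. It reasoned that the cyano group would stabilise the ring less and would give a well-conjugated alkyne. The forecaster pictured the azide fragment taking up the electrons of C8-N2 as that bond stretched. It mistakenly held that a cyano group on C8 should accommodate this charge flow and that an amino group would work against it; such a flow would leave C8 electron-poor, which suits the amino donor and not the cyano acceptor. The forecaster concluded that the cyano member would have the lower barrier, and it guessed a size for the gap.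

The level is ωB97M-V/def2-TZVP//B3LYP-D3(BJ)/def2-SVP in the gas phase and the energies are given in electronic energy, unless something else is named; a barrier is counted from the minimum at the reactant end of the path. The blind forecast that the cyano member would have the lower barrier holds: the barrier in electronic energy above the minimum at the reactant end of the path at ωB97M-V/def2-TZVP//B3LYP-D3(BJ)/def2-SVP in the gas phase for the amino member, 93.3 kcal/mol, is higher than that for the cyano member, 90.7 kcal/mol. In the calculation, the barrier in electronic energy above the minimum at the reactant end of the path at ωB97M-V/def2-TZVP//B3LYP-D3(BJ)/def2-SVP in the gas phase of the cyano member lies 2.6 kcal/mol below that of the amino member. The blind forecast of 4.0 kcal/mol for the gap by which the cyano member would lie below the other, both barriers taken in electronic energy above the minimum at the reactant end of the path at ωB97M-V/def2-TZVP//B3LYP-D3(BJ)/def2-SVP in the gas phase, came out 1.4 kcal/mol too large, which counts as a hit.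

Now to the transition state of each member. The varied group stands on C8. The bond to ask about next is C8-N2. C8-N2 at the transition state of the cyano member, 2.36 Å, is longer than that bond at the transition state of the amino member, 2.16 Å. For how far a bond has come, the bond orders are of Wiberg's kind, in the IAO basis, at B3LYP-D3(BJ)/def2-SVP. The share of its change in bond order that C8-N2 has made at the transition state of the amino member, 78%, and that at the transition state of the cyano member, 82%, are about the same.

The neighbouring ring bond is C7-N9, the other one that breaks. C7-N9 at the transition state of the amino member, 2.22 Å, is longer than that bond at the transition state of the cyano member, 2.02 Å. For this bond, C7-N9 has covered 73% of the way to its product bond order at the transition state of the cyano member, and C7-N9 has covered 78% of the way to its product bond order at the transition state of the amino member.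

Each member's own pair of breaking bonds comes next. In the cyano member, C8-N2 at the transition state of the cyano member, 2.36 Å, is longer than C7-N9, 2.02 Å. In the amino member, C7-N9 at the transition state of the amino member, 2.22 Å, is longer than C8-N2, 2.16 Å, and at the transition state of the amino member, C7-N9 and C8-N2 are about equally far along. As for the place on the path, the transition state is late in both members.

Both paths end in an alkyne and the same azide fragment. The reaction energy in electronic energy between the minima at the two ends of the path at ωB97M-V/def2-TZVP//B3LYP-D3(BJ)/def2-SVP in the gas phase for the amino member, 67.9 kcal/mol, and that for the cyano member, 68.0 kcal/mol, are about the same.

Does the C7-N9 distance go along with the barrier here?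

In this pair the lower barrier in electronic energy above the minimum at the reactant end of the path at ωB97M-V/def2-TZVP//B3LYP-D3(BJ)/def2-SVP in the gas phase goes with the shorter C7-N9 distance at the transition state.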